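`C/[N:7]=[N:9]/[NH2:3].NC[CH:12]=[CH2:4]>>[H]/[N:3]=[N:9]/[N:7](C)[CH:12](CN)[CH3:4]` is the first reaction and `O=[C:16]([CH:5]=[O:13])[CH:11](O)[NH2:15]>>[H]/[N:15]=[CH:11]\O.O=[C:16]=[CH:5][OH:13]` is the second reaction. They share no molecule and no label, and each is read on its own before the two are set side by side.

The first reaction starts from two separate molecules. One is `C/[N:7]=[N:9]/[NH2:3]`, a chain of three nitrogen atoms: N7 bears a methyl group and is doubly bonded to N9, and N9 is singly bonded to the terminal amino nitrogen N3, one of whose hydrogens is H3. The other is `NC[CH:12]=[CH2:4]`, a terminal alkene in which the inner carbon C12 carries an aminomethyl group and the outer carbon C4 is a methylene end.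

The two chains meet at both ends. At one end C12-N7 forms, which ties the methyl-bearing nitrogen to the inner alkene carbon. At the other end N3-H3 breaks and C4-H3 forms, which moves the hydrogen from the amino nitrogen to the methylene carbon. Two bonds form and one breaks in the same step.

The bonds in between shift along. N9-N7 drops to a single bond, N3-N9 rises to a double bond, and C12-C4 drops to a single bond. At the saddle point the reacting atoms N7, N9, N3, H3, C4 and C12 form a ring of six atoms.

The product `[H]/[N:3]=[N:9]/[N:7](C)[CH:12](CN)[CH3:4]` is one molecule. N7 now has three substituents: its methyl group, N9 and C12. C12 holds the aminomethyl group and a new methyl group, made of C4 and the former H3. The nitrogen-nitrogen double bond has moved to the other end of the chain, where N3 keeps a single hydrogen.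

Two molecules come into one ring of six atoms at the saddle point. The level is ωB97M-V/def2-TZVP on geometries from B3LYP-D3(BJ)/def2-SVP in the gas phase throughout; the first reaction's barriers are counted from the separated molecules, the second's from the minimum at the reactant end of the path. Zero-point and thermal terms come from a frequency calculation at B3LYP-D3(BJ)/def2-SVP, at 298.15 K. For the first reaction, in kcal/mol: 33.9 in electronic energy, 33.2 with zero-point energy, 32.1 as an enthalpy, 46.1 as a free energy (harmonic, 1 atm), 44.4 as a free energy (low modes after Grimme, 1 M).

The second reaction starts from one molecule, `O=[C:16]([CH:5]=[O:13])[CH:11](O)[NH2:15]`. Its backbone is a chain of three carbon atoms. C11 carries a hydroxyl group and the amino nitrogen N15, one of whose hydrogens is H15. C11 is bonded to the ketone carbon C16, and C16 is bonded to the aldehyde carbon C5, whose oxygen is O13.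

The hydrogen travels from one end of the molecule to the other. N15-H15 breaks and O13-H15 forms, which turns the aldehyde oxygen into a hydroxyl oxygen. In the same step C11-C16 breaks, and the molecule parts into two fragments. One bond forms and two break.

C11-N15 rises to a double bond, C16-C5 rises to a double bond, and C5-O13 drops to a single bond. The reacting atoms O13, H15, N15, C11, C16 and C5 form a ring of six atoms at the saddle point.

Two products leave. `[H]/[N:15]=[CH:11]\O` keeps C11 with its hydroxyl group and has a new carbon-nitrogen double bond to N15, which holds one remaining hydrogen. `O=[C:16]=[CH:5][OH:13]` keeps the former ketone carbon C16, now doubly bonded both to its own oxygen and to C5, and C5 carries the new hydroxyl group made of O13 and the former H15.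

One molecule is still one structure at its saddle point. For the second reaction, in kcal/mol: 48.3 in electronic energy, 45.0 with zero-point energy, 45.0 as an enthalpy, 44.4 as a free energy (harmonic, 1 atm), 44.8 as a free energy (low modes after Grimme, 1 M).

The count of molecules that go in also bears on the standard state. Moving the standard state from 1 atm to 1 M lowers the free-energy barrier by 1.9 kcal/mol at 298.15 K (RT ln 24.46) where two molecules become one saddle point, as in the first reaction, and leaves it as it is where one species goes in, as in the second reaction. What is left of the last step once the standard state is set aside, +0.2 in the first reaction and +0.4 kcal/mol in the second, is the low modes' treatment after Grimme.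

Read off the drawings, the two reactions are alike in several things. In each a hydrogen leaves an amino nitrogen and ends on an atom that was part of a double bond at the start. In each the reacting atoms form a ring of six atoms at the saddle point, and three bonds change between single and double around the ring.

They differ in much else. The hydrogen ends on carbon in the first reaction and on oxygen in the second reaction. The first reaction makes a carbon-nitrogen bond and joins two molecules into one; the second reaction gives up a carbon-carbon bond and turns one molecule into two. The first reaction has three nitrogen atoms in its ring; the second reaction bears a hydroxyl group, a ketone and an aldehyde.

On the count of molecules, two molecules go into the first reaction, one into the second reaction; in both a hydrogen is among the atoms whose bonds form or break.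

With an addition on one side and a fragmentation on the other, in electronic energy the second reaction's barrier is the higher by 14.4 kcal/mol; in free energy (low modes after Grimme, 1 M) the two lie within 1.0 kcal/mol of each other: the gap has closed to within that mark.

Where two molecules meet and where one molecule parts, from enthalpy to free energy (harmonic, 1 atm) the first reaction's barrier shifts by +14.0 and the second reaction's by -0.6 kcal/mol; 14.6 kcal/mol lies between the two steps, and the higher one is the first reaction's. C12-N7 forms between what were two separate molecules, which are one structure at the saddle point. The first reaction: translation +10.7, rotation +5.7, vibrations -2.4 kcal/mol: together the step of +14.0 kcal/mol from enthalpy to free energy (harmonic, 1 atm). The molecule with the amino group and the two carbonyl groups is still one structure at its saddle point. The second reaction: translation 0.0, rotation -0.1, vibrations -0.5 kcal/mol: together the step of -0.6 kcal/mol from enthalpy to free energy (harmonic, 1 atm). Side by side, of the two steps from enthalpy to free energy, the motion of whole molecules (translation and rotation) gives +16.4 in the first reaction and -0.1 kcal/mol in the second reaction: in the first reaction the vibrations give back a part of what the lost motion costs. As in 100 of 100 pairs of this kind, the reaction from two molecules has the higher step from enthalpy to free energy. Two molecules that move and turn freely become one structure at the saddle point; motions of whole molecules become vibrations, entropy is lost, and at 298.15 K that loss raises the free-energy barrier.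

Among additions of its own kind, the first reaction's step from enthalpy to free energy (harmonic, 1 atm), +14.0 kcal/mol, lies above the last tenth of the 121 reactions from two molecules, where a hydrogen goes from nitrogen to carbon: median +12.3, first and last tenth +10.8 and +13.6 kcal/mol. For the fragmentation that hands a hydrogen to the aldehyde oxygen, the second reaction's step from enthalpy to free energy (harmonic, 1 atm), -0.6 kcal/mol, lies between the first and the last tenth of the 320 reactions from one molecule, where a hydrogen goes from nitrogen to oxygen: median +0.3, first and last tenth -0.7 and +1.4 kcal/mol.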